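`COC(OC)[CH2:3][OH:5].C[N:4]=[CH2:9]`

Let us start with what is drawn on the board. C3 bears the hydroxyl oxygen O5, which holds H5, and C3 also bears H3. The neighbouring carbon carries two methoxy groups. In the partner molecule, N4 carries a methyl group, and a double bond joins N4 to C9, a methylene end. We write the whole step out as `COC(OC)[CH2:3][OH:5].C[N:4]=[CH2:9]>>COC(OC)[CH:3]=[O:5].C[NH:4][CH3:9]`. Comparing the two sides, we see that H3-C9 and H5-N4 form, while H3-C3 and O5-H5 break. C3-O5 rises to a double bond and C9-N4 drops to a single bond. The step drawn here, read from left to right, is an uncatalysed transfer of two hydrogens from an alcohol to an imine.

What could we say from these structures alone? We have a forecaster's reasoning to go through here. The forecaster reasoned that with no catalyst both hydrogens must move in one thermal event. It reasoned that the hydride-like move of H3 should lack polar assistance. The forecaster expected the dimethoxymethyl group to make H3 less hydridic and expected the methyl group on N4 to help the proton move. It judged that these two effects roughly cancel. The forecaster reasoned that adding two hydrogens across an imine should release somewhat more energy than adding them across an aldehyde. It expected the dimethoxymethyl group beside the new carbonyl to trim that gain slightly. The forecaster concluded that the step should be mildly downhill.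

Now we need energies, and energies are given in electronic energy at ωB97M-V/def2-TZVP//B3LYP-D3(BJ)/def2-SVP in the gas phase and a barrier is counted from the separated molecules, unless something else is named. For this saddle point the calculation finds a barrier of 29.1 kcal/mol above the separated molecules, in electronic energy at ωB97M-V/def2-TZVP//B3LYP-D3(BJ)/def2-SVP in the gas phase. The blind forecast of 37.0 kcal/mol for the barrier in electronic energy above the separated molecules at ωB97M-V/def2-TZVP//B3LYP-D3(BJ)/def2-SVP in the gas phase lies 7.9 kcal/mol over the calculated value.

How does that barrier look at other levels of theory? Keeping the structures of the saddle point and of the minima on both sides as B3LYP-D3(BJ)/def2-SVP gave them, the barrier in electronic energy above the separated molecules in the gas phase is 18.2 kcal/mol at B3LYP-D3(BJ)/def2-SVP, 29.2 kcal/mol at M06-2X/def2-TZVP, 21.3 kcal/mol at PBE0-D3(BJ)/def2-TZVP, 22.8 kcal/mol at ωB97X-D/def2-SVP and 29.1 kcal/mol at ωB97M-V/def2-TZVP. Let us take these one at a time against the level that made the geometries. Set against B3LYP-D3(BJ)/def2-SVP, M06-2X/def2-TZVP//B3LYP-D3(BJ)/def2-SVP raises the barrier, counted from the separated molecules, by 11.0 kcal/mol; both barriers are in electronic energy in the gas phase. Next on the board, set against B3LYP-D3(BJ)/def2-SVP, PBE0-D3(BJ)/def2-TZVP//B3LYP-D3(BJ)/def2-SVP raises the barrier, counted from the separated molecules, by 3.1 kcal/mol; both barriers are in electronic energy in the gas phase. We also have the smaller basis, where set against B3LYP-D3(BJ)/def2-SVP, ωB97X-D/def2-SVP//B3LYP-D3(BJ)/def2-SVP raises the barrier, counted from the separated molecules, by 4.6 kcal/mol; both barriers are in electronic energy in the gas phase.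

Now we change the medium around the saddle point. At B3LYP-D3(BJ)/def2-SVP, in electronic energy, a conductor-like polarizable continuum model of acetonitrile in place of the gas phase moves the barrier, counted from the separated molecules, by 0.9 kcal/mol: the two values count as about the same. Staying with that solvent, at B3LYP-D3(BJ)/def2-SVP, in electronic energy, the SMD (solvation model based on density) continuum model of acetonitrile in place of the gas phase moves the barrier, counted from the separated molecules, by 0.3 kcal/mol: the two values count as about the same. We turn to the other solvent, where at B3LYP-D3(BJ)/def2-SVP, in electronic energy, a conductor-like polarizable continuum model of toluene in place of the gas phase moves the barrier, counted from the separated molecules, by 0.6 kcal/mol: the two values count as about the same. For completeness, at B3LYP-D3(BJ)/def2-SVP, in electronic energy, the SMD (solvation model based on density) continuum model of toluene in place of the gas phase moves the barrier, counted from the separated molecules, by 0.0 kcal/mol: the two values count as about the same.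

Where does the step lead us? The path ends with a reaction energy that comes to -0.3 kcal/mol between the minima at the two ends of the path, in electronic energy at ωB97M-V/def2-TZVP//B3LYP-D3(BJ)/def2-SVP in the gas phase. The geometry's own level gives a reaction energy that comes to -0.3 kcal/mol between the minima at the two ends of the path, in electronic energy at B3LYP-D3(BJ)/def2-SVP in the gas phase. The separated molecules show a reaction energy that comes to -2.3 kcal/mol between the separate, relaxed molecules of the two sides, in electronic energy at ωB97M-V/def2-TZVP//B3LYP-D3(BJ)/def2-SVP in the gas phase. The blind forecast of -4.0 kcal/mol for the reaction energy in electronic energy between the separate, relaxed molecules of the two sides at ωB97M-V/def2-TZVP//B3LYP-D3(BJ)/def2-SVP in the gas phase lies 1.7 kcal/mol under the calculated value and counts as a hit.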